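Start with what the forecaster could see, and what it could not. It had the structures, the bonds that change, the level and the medium. It could not see a single energy, length, bond order or charge from the calculation. You can share that view now, so look at the reaction as drawn: `C[N:5]1[CH:7]=[C:6](C2CCC2)[C:4](=O)[C:2]1=[O:8]>>C/[N:5]=[CH:7]/[C:6](C1CCC1)=[C:4]=O.[C-:2]#[O+:8]`.

Read the left side with me. The reactant is a five-membered ring. Walk around it and you meet N5, which carries a methyl group, then C7, then C6, which carries the cyclobutyl group, then C4, a carbonyl carbon, and finally C2, a second carbonyl carbon with O8 on it. C2 is bonded to both N5 and C4. Now read the right side. C2 and O8 have left as a separate molecule, and the ring has become an open chain.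

The step drawn here, read from left to right, is a loss of carbon monoxide from a pyrrole-2,3-dione to an imidoylketene.

Which bonds have to break? Two of them: N5-C2 and C2-C4. The rest of the drawing follows from that. N5-C7 rises to a double bond, C6-C7 drops to a single bond, C4-C6 rises to a double bond, and C2-O8 rises to a triple bond.

What would you say from this drawing alone? The forecaster reasoned that a bond between two carbonyl carbons would be weak, so C2-C4 should stretch a long way. It reasoned that N5-C2 would be an amide-type bond with partial double-bond character, and it expected that bond to stay comparatively short. The forecaster judged that the step would need heating, since the ring would be given up for a high-energy ketene. The forecaster expected a transition state roughly midway along the path, since one bond would be largely broken while the other would stay largely intact.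

Now open the calculation and go to the saddle point. The optimised structure has a single imaginary frequency of 212i cm-1. What does that motion do to the two bonds on C2? N5-C2 makes up 43% of the stretching of the two breaking bonds in the imaginary mode, and C2-C4 makes up 57% of the stretching of the two breaking bonds in the imaginary mode.

How far apart have the atoms moved? Take the nitrogen side of C2. The path opens with an N5-C2 distance of 1.39 Å at the reactant end of the path, and the saddle point has an N5-C2 distance of 2.11 Å at the transition state. The forecast of 1.70 Å for N5-C2 came out 0.41 Å too short.

Cross to the other side of C2. There you find a C2-C4 distance of 1.57 Å at the reactant end of the path, and then a C2-C4 distance of 2.21 Å at the transition state. For this bond, the forecast of 2.20 Å for C2-C4 came out 0.01 Å too short, which counts as a hit.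

Distances are one measure, and bond orders give you a second. Here by bond order is meant the Wiberg bond order in the IAO basis, by charge the IAO charge, at B3LYP-D3(BJ)/def2-SVP. The bond order of N5-C2 at the transition state, 0.30, and that of C2-C4, 0.28, are about the same. Set against the whole change, N5-C2 has covered 75% of the way to its product bond order at the transition state, and C2-C4 has covered 68% of the way to its product bond order.

What about the atoms that stay in the chain? The saddle point has an N5-C7 bond order of 1.73, along with a C4-C6 bond order of 1.47 and a C6-C7 bond order of 1.17. In the departing molecule you see a C2-O8 bond order of 2.34.

Look at the charges too, atom by atom. C2 goes from a charge of 0.37 e on C2 at the reactant end of the path to a charge of 0.20 e on C2 at the transition state. C4 goes from a charge of 0.31 e on C4 at the reactant end of the path to a charge of 0.42 e on C4 at the transition state. N5 goes from a charge of -0.16 e on N5 at the reactant end of the path to a charge of -0.23 e on N5 at the transition state.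

Does the path pause anywhere on the way? Along the path the bonds change in one stage. On average the two breaking bonds stand at 72% of their change in bond order at the transition state. Where does that place the saddle point along the path? The blind forecast that the transition state would be central does not hold: the transition state is late.

That leaves the energy, the one thing you cannot read from a drawing. The setting, unless another is named: electronic energy, ωB97M-V/def2-TZVP//B3LYP-D3(BJ)/def2-SVP, the gas phase, with a barrier measured from the reactant at its lowest located minimum. For the overall step the calculation has a reaction energy that comes to 29.3 kcal/mol between the separate, relaxed molecules of the two sides, in electronic energy at ωB97M-V/def2-TZVP//B3LYP-D3(BJ)/def2-SVP in the gas phase. And how high is the climb itself? The answer is a barrier that comes to 44.9 kcal/mol above the reactant at its lowest located minimum, in electronic energy at ωB97M-V/def2-TZVP//B3LYP-D3(BJ)/def2-SVP in the gas phase. The blind forecast of 39.0 kcal/mol for the barrier in electronic energy above the reactant at its lowest located minimum at ωB97M-V/def2-TZVP//B3LYP-D3(BJ)/def2-SVP in the gas phase came out 5.9 kcal/mol too low.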